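Question: for the fragmentation `C[O:9][CH:3](O)[CH:6](N)[C:2]#N>>N/[CH:6]=[CH:3]/O.C[O:9][C:2]#N`, how does the barrier move when the level of theory is changed while the geometries stay those of one optimisation?

The bonds change within a ring of four atoms at the saddle point: O9, C3, C6 and C2. In the reactant `C[O:9][CH:3](O)[CH:6](N)[C:2]#N`, the methoxy oxygen O9 is bonded to C3, which also carries a hydroxyl group. C3 is bonded to C6, which carries the amino group, and C6 holds the cyano carbon C2. O9 and C2 are the two ends of this chain of four atoms, and they are unbonded in the reactant. The products are `N/[CH:6]=[CH:3]/O` and `C[O:9][C:2]#N`. Reading one side against the other gives the list of changes. O9-C2 forms, so the methoxy oxygen ends up on the cyano carbon. C6-C2 breaks, which frees the cyano group from the carbon chain. C3-O9 breaks, which frees the methoxy group from C3. C3-C6 rises to a double bond, and this bond carries the amino group at one end and the hydroxyl group at the other. One molecule goes in, two come out.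

The saddle point and the minima on both sides of it were optimised at B3LYP-D3(BJ)/def2-SVP in the gas phase. Every other level named below enters as a single point on those geometries. On the energies, what follows is electronic energy at B3LYP-D3(BJ)/def2-SVP in the gas phase wherever nothing else is named, with each barrier counted from the minimum at the reactant end of the path.

Three questions are open. What does the dispersion term do to the barrier? What does the change to each of the two other levels do to it? How high is the barrier at each level?

On the first question, at B3LYP-D3(BJ)/def2-SVP, in electronic energy, the D3(BJ) dispersion term moves the barrier, counted from the minimum at the reactant end of the path, by 0.6 kcal/mol, which counts as about the same.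

The second question concerns two levels. The calculation finds that in electronic energy in the gas phase, the change from B3LYP-D3(BJ)/def2-SVP to M06-2X/def2-TZVP//B3LYP-D3(BJ)/def2-SVP raises the barrier, counted from the minimum at the reactant end of the path, by 7.6 kcal/mol. It also finds that in electronic energy in the gas phase, the change from B3LYP-D3(BJ)/def2-SVP to ωB97M-V/def2-TZVP//B3LYP-D3(BJ)/def2-SVP raises the barrier, counted from the minimum at the reactant end of the path, by 4.9 kcal/mol.

Now the barriers themselves, in the same order of levels. The calculation gives a barrier of 68.6 kcal/mol in electronic energy above the minimum at the reactant end of the path at B3LYP-D3(BJ)/def2-SVP in the gas phase. With the dispersion term left out it gives a barrier of 69.2 kcal/mol in electronic energy above the minimum at the reactant end of the path at B3LYP/def2-SVP//B3LYP-D3(BJ)/def2-SVP in the gas phase. The third level yields a barrier of 76.2 kcal/mol in electronic energy above the minimum at the reactant end of the path at M06-2X/def2-TZVP//B3LYP-D3(BJ)/def2-SVP in the gas phase. The fourth yields a barrier of 73.5 kcal/mol in electronic energy above the minimum at the reactant end of the path at ωB97M-V/def2-TZVP//B3LYP-D3(BJ)/def2-SVP in the gas phase.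

What separates the minima at the two ends of the path? The calculation gives a reaction energy of 31.1 kcal/mol in electronic energy between the minima at the two ends of the path at B3LYP-D3(BJ)/def2-SVP in the gas phase. Next stands a reaction energy of 31.1 kcal/mol in electronic energy between the minima at the two ends of the path at B3LYP/def2-SVP//B3LYP-D3(BJ)/def2-SVP in the gas phase. Then comes a reaction energy of 31.5 kcal/mol in electronic energy between the minima at the two ends of the path at M06-2X/def2-TZVP//B3LYP-D3(BJ)/def2-SVP in the gas phase. The fourth level gives a reaction energy of 33.2 kcal/mol in electronic energy between the minima at the two ends of the path at ωB97M-V/def2-TZVP//B3LYP-D3(BJ)/def2-SVP in the gas phase.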